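The forecaster could see two drawn structures and the list of bonds that change; it had no geometry of the saddle point and no energy. The reactant `O=[CH:6][CH:8]1[NH:1][CH2:2]1` is a three-membered ring of N1, C2 and C8, with a formyl group hanging on C8 through C6. The product `O=[CH:6][NH:1][CH:8]=[CH2:2]` is an open chain in which the same formyl carbon sits on nitrogen. Between the two pictures N1-C6 forms, C8-C6 breaks and C2-N1 breaks, while C8-C2 rises to a double bond. The reacting atoms N1, C6, C8 and C2 make up a ring of four atoms at the transition state.

The forecaster reasoned that the product should lie well below the reactant, since the small ring is opened and an amide is made. It expected the climb to be costly all the same, because two single bonds would have to give in a closed-shell molecule with no catalyst and with poor overlap in a tight arrangement. The forecaster thought that an acyl group should shift more readily than an alkyl group, because the nitrogen lone pair could lean on the carbonyl carbon. It therefore expected a high barrier, though not an extreme one for a rearrangement of this kind. For the geometry, the forecaster pictured the formyl carbon sitting between its two partners, with C8-C6 expected to be stretched beyond an ordinary single bond. It guessed that N1-C6 would be somewhat shorter than that, because the lone pair should engage the carbonyl carbon early. Since the forecaster expected so much energy to be released, it judged that the whole structure should look like the reactant, and it committed to an early transition state.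

The RGD1 data set gives the saddle point and the energies: electronic energies at B3LYP-D3/TZVP in the gas phase, each side as the set optimised it. Ours, on the set's geometries, are the bond orders (Wiberg, IAO basis) and the IAO charges, at B3LYP-D3(BJ)/def2-SVP. The set assigned the saddle point to this reaction with a trained classifier, and it reports no path followed from it at a DFT level.

Take the migrating carbon and its new partner to begin with. The optimised saddle point has N1-C6 at 1.51 Å at the transition state, and the forecast of 1.75 Å for N1-C6 came out 0.24 Å too long. The bond that the formyl group gives up comes next: the same structure shows C8-C6 at 1.67 Å. The forecast of 1.90 Å for C8-C6 came out 0.23 Å too long. The ring bond to nitrogen is the remaining one to look at, and here the geometry has C2-N1 at 2.02 Å.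

The bond orders tell how much of each bond is there. The analysis assigns an N1-C6 bond order of 0.82 and a C8-C6 bond order of 0.65. For the ring bond and the carbon-carbon bond beside it, one finds a C2-N1 bond order of 0.40 and a C8-C2 bond order of 1.41. Expressed as shares of the change, N1-C6 has made 69% of its change in bond order, and C8-C6 has made 36% of its change in bond order. For the ring opening, C2-N1 has made 66% of its change in bond order. On average the three forming and breaking bonds stand at 57% of their change in bond order. As to where that places the saddle point between the two sides: the blind forecast that the transition state would be early does not hold: this is a central transition state.

Now the energies. The calculation gives a -31.3 kcal/mol reaction energy. For the way back there is a reverse barrier above the product that comes to 104.1 kcal/mol. In the forward direction the molecule faces a 72.8 kcal/mol barrier above the reactant; the blind forecast of 65.0 kcal/mol for the barrier came out 7.8 kcal/mol too low.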